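`C[C:8](C)=[S+:9][O-:6].C[Si](C)(C)[C:7]#[CH:4]`

The ring in which the bonds change has five atoms: C8, S9 and O6 from one molecule, C4 and C7 from the other. The reaction as drawn is `C[C:8](C)=[S+:9][O-:6].C[Si](C)(C)[C:7]#[CH:4]>>C[Si](C)(C)[C:7]1=[CH:4][C:8](C)(C)[S:9][O:6]1`. As drawn, from left to right, this step is a 1,3-dipolar cycloaddition of a sulfine (a thiocarbonyl oxide) to an alkyne.

The sulfine `C[C:8](C)=[S+:9][O-:6]` is built around three atoms in a row. C8 carries two methyl groups and is joined by a double bond to S9; S9 bears a formal positive charge and is joined by a single bond to O6, which bears a formal negative charge. The alkyne `[CH:4]#[C:7][Si](C)(C)C` has a triple bond between C4 and C7; C4 carries a hydrogen and C7 the trimethylsilyl group. In `C[C:8]1(C)[CH:4]=[C:7]([Si](C)(C)C)[O:6][S:9]1` the five atoms form one ring that runs from C8 to S9, on to O6, C7 and C4, and back to C8, and the formal charges are gone. Two bonds form, C8-C4 and O6-C7. C8-S9 drops to a single bond, and C4-C7 drops to a double bond. The drawing fixes which ends meet: C4 meets C8, and C7 meets O6. C7 keeps the trimethylsilyl group, and C8 keeps both methyl groups.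

The drawing leaves the energies and the course of the bond changes open. Throughout, the level is B3LYP-D3(BJ)/def2-SVP in the gas phase and the energies are given in electronic energy, unless something else is named; a barrier is counted from the complex of the two partners. Bond orders are Wiberg bond orders in the IAO basis.

Where does the transition state lie? The transition state lies at 33% of the stretch of the path in which the bonds change.

How high does it stand? The calculation gives a barrier of 19.3 kcal/mol in electronic energy above the complex of the two partners at B3LYP-D3(BJ)/def2-SVP in the gas phase. Beside it stands a barrier of 26.9 kcal/mol in electronic energy above the complex of the two partners at ωB97M-V/def2-TZVP//B3LYP-D3(BJ)/def2-SVP in the gas phase.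

How much of their change have the forming bonds made there? The two forming bonds have made 33% of their change in bond order at the transition state, on average: by that measure (under 40% early, over 60% late) it is early; where it lies on the way, in per cent of the stretch, is another measure.

Which of the two new bonds has come further at that saddle point? At the transition state, C8-C4 is further along than O6-C7.

Do the two bonds change together or one after the other? Along the path O6-C7 lags behind C8-C4. In numbers, C8-C4 reaches half of its change at 36% of the stretch of the path in which the bonds change, and O6-C7 reaches half of its change at 59% of that stretch. The path runs in one stage.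

The two bonds to read next are C8-C4 and O6-C7. At 50% of the stretch of the path in which the bonds change the electronic energy at B3LYP-D3(BJ)/def2-SVP in the gas phase is 12.9 kcal/mol above the complex of the two partners, with C8-C4 at 1.76 Å (bond order 0.76), O6-C7 at 2.26 Å (0.44).

The same pair, C8-C4 and O6-C7, is the one to read again. At 98% of that stretch the energy is -29.0 kcal/mol, with C8-C4 at 1.54 Å (bond order 0.97), O6-C7 at 1.45 Å (0.97).

The point at 98% of that stretch is not the path's end: its energy stands 15.2 kcal/mol above the minimum at the product end of the path. The step as a whole has a -44.2 kcal/mol reaction energy in electronic energy between the minima at the two ends of the path at B3LYP-D3(BJ)/def2-SVP in the gas phase. Oxidised sulfur needs a larger basis than def2-SVP. With the geometries unchanged, a better level, ωB97M-V/def2-TZVP, gives this step a reaction energy of -35.3 kcal/mol.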